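I start with two molecules and nothing else: the dipole `FC(F)(F)[C:9]#[N+:3][S-:4]` and its partner `FC(F)(F)/[N:1]=[CH:5]/c1ccccc1`. The same pair can join in two ways. The dipole offers C9 at one end and S4 at the other, with N3 between them. The partner offers the double bond between N1 and C5. Each end of the dipole has to meet one end of that double bond, and I can pair them two ways round.

I draw the one way: `FC(F)(F)[C:9]#[N+:3][S-:4].FC(F)(F)/[N:1]=[CH:5]/c1ccccc1>>FC(F)(F)[C:9]1=[N:3][S:4][N:1](C(F)(F)F)[C@@H:5]1c1ccccc1`. Here C9-C5 forms and S4-N1 forms. The carbon to dipole carbon path: this way round is one of two ways in which these two partners could add; calculation alone does not settle which way such partners take in an experiment.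

I draw the other way: `FC(F)(F)[C:9]#[N+:3][S-:4].FC(F)(F)/[N:1]=[CH:5]/c1ccccc1>>FC(F)(F)[C:9]1=[N:3][S:4][C@H:5](c2ccccc2)[N:1]1C(F)(F)F`. This is the carbon to dipole sulfur path. Here C9-N1 forms and S4-C5 forms.

The two lists of new bonds share nothing. Each product holds a five-membered ring. C9-N3 drops to a double bond in both drawings. The bond between N1 and C5 drops to a single bond in both. The trifluoromethyl groups stay on C9 and N1, and the phenyl ring stays on C5. In the one product C5 is joined to C9 and N1, and in the other to S4 and N1. That is the whole fork.

Now my questions. How long are the new bonds at each transition state? How high is each barrier over the common zero? How is charge spread over the reacting atoms at each transition state?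

I fix one term before I go on: by bond order is meant the Wiberg bond order in the IAO basis, by charge the IAO charge, at B3LYP-D3(BJ)/def2-SVP.

I walk the path from my first drawing up to its saddle point. It shows lengths of 2.08 Å for C9-C5 and 2.54 Å for S4-N1 at the transition state of the carbon to dipole carbon path. Now I walk the path from my second drawing. Its saddle point has lengths of 2.04 Å for C9-N1 and 2.87 Å for S4-C5 at the transition state of the carbon to dipole sulfur path. Where do these two saddle points sit along their paths? The transition state is early in both paths.

Next I need heights. I keep one convention throughout: energies are given in electronic energy at ωB97M-V/def2-TZVP//B3LYP-D3(BJ)/def2-SVP in the gas phase, unless something else is named, and a barrier is counted from the separated molecules. I put the two barriers side by side. From the carbon to dipole sulfur path to the carbon to dipole carbon path the barrier in electronic energy above the separated molecules at ωB97M-V/def2-TZVP//B3LYP-D3(BJ)/def2-SVP in the gas phase goes up by 6.1 kcal/mol, from 2.4 kcal/mol to 8.5 kcal/mol. I commit to what those two numbers give: the carbon to dipole sulfur path is favoured over the carbon to dipole carbon path, of the paths computed. A second pair of barrier numbers stands beside these: the barrier in electronic energy above the separated molecules at B3LYP-D3(BJ)/def2-SVP in the gas phase on the carbon to dipole sulfur path, -3.0 kcal/mol, is lower than that on the carbon to dipole carbon path, 4.5 kcal/mol. And the products? The reaction energy in electronic energy between the separate, relaxed molecules of the two sides at ωB97M-V/def2-TZVP//B3LYP-D3(BJ)/def2-SVP in the gas phase on the carbon to dipole sulfur path, -46.3 kcal/mol, is lower than that on the carbon to dipole carbon path, -42.4 kcal/mol.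

Now the charges at the two saddle points, one atom at a time. What does C9 carry? The charge on C9 at the transition state of the carbon to dipole carbon path, 0.02 e, is more negative than that at the transition state of the carbon to dipole sulfur path, 0.07 e. The partner's two atoms come next. One path shows -0.35 e on N1 at the transition state of the carbon to dipole carbon path, beside 0.02 e on C5. The other path shows -0.30 e on N1 at the transition state of the carbon to dipole sulfur path, beside 0.05 e on C5. And S4? The charge on S4 at the transition state of the carbon to dipole carbon path, 0.25 e, is more positive than that at the transition state of the carbon to dipole sulfur path, 0.02 e.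

Does the charge on S4 at the transition state go along with the barrier in this pair?

In this pair the lower barrier in electronic energy above the separated molecules at ωB97M-V/def2-TZVP//B3LYP-D3(BJ)/def2-SVP in the gas phase goes with the less positive charge on S4 at the transition state.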